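What could the forecaster see? It saw the structures, the bonds that change, the level, the medium and what was asked. It saw no number of the calculation. I start from the same place. The reaction as drawn is `[OH:1][CH3:8].C=[C:9](C)[O:6]O>>[O:1]=[CH2:8].O[OH:6].C=[CH:9]C`. Partner A is `[CH3:8][OH:1]`, which bears O1, H8, H1 and C8, and partner B is `C=[C:9](C)[O:6]O`, which bears O6 and C9.

Now I read the drawing. On the left, H8 sits on C8 and H1 sits on O1. C9 carries O6, a methyl group and a methylene end joined by a double bond. O6 carries a second oxygen. On the right, the former H8 sits on C9 and the former H1 sits on O6. Two bonds form: H8-C9 and H1-O6. Three break: C8-H8, O1-H1 and C9-O6. C8-O1 rises to a double bond. The reacting atoms close a ring of six atoms at the transition state: O1, H1, O6, C9, H8 and C8. I keep that ring in view.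

Now the forecast. The forecaster pictured H8 moving as a hydride to C9 and H1 moving as a proton to O6. It reasoned that cutting the carbon-oxygen bond at C9 and a carbon-hydrogen bond in one cyclic motion would cost dearly. It thought that lining up a hydride for delivery to C9 would add to that cost. Its barrier should rest on those two costs. The forecaster reasoned that a hydride transfer to carbon would leave C8-H8 clearly stretched. It expected H1-O6 to be fairly short since a proton transfer between two oxygens should be shallow. The forecaster concluded that both hydrogens would stand roughly midway and that the heavy-atom bond C9-O6 would be partly broken. It judged that the transition state would be central. It reasoned that forming the carbonyl would keep the saddle point from being late.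

Now the calculation, and first its terms: what follows is electronic energy at M06-2X/def2-TZVP on geometries from B3LYP-D3(BJ)/def2-SVP in the gas phase wherever nothing else is named, with each barrier counted from the complex of the two partners. I take the path as a whole. The path runs in one stage. Next comes a reaction energy of 13.5 kcal/mol in electronic energy between the minima at the two ends of the path at M06-2X/def2-TZVP//B3LYP-D3(BJ)/def2-SVP in the gas phase.

How high is the saddle point? Keeping the structures of the saddle point and of the minima on both sides as B3LYP-D3(BJ)/def2-SVP gave them, the barrier in electronic energy above the complex of the two partners in the gas phase is 72.9 kcal/mol at B3LYP-D3(BJ)/def2-SVP, 83.3 kcal/mol at ωB97M-V/def2-TZVP and 83.9 kcal/mol at M06-2X/def2-TZVP. The blind forecast of 45.0 kcal/mol for the barrier in electronic energy above the complex of the two partners at M06-2X/def2-TZVP//B3LYP-D3(BJ)/def2-SVP in the gas phase came out 38.9 kcal/mol too low.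

How is that cost shared between the partners? The electronic distortion energy of partner B at B3LYP-D3(BJ)/def2-SVP in the gas phase, 68.6 kcal/mol, is larger than that of partner A, 34.5 kcal/mol. The saddle point also carries an electronic interaction energy of -39.4 kcal/mol between the two distorted partners at the transition state at B3LYP-D3(BJ)/def2-SVP in the gas phase. On the orbital side, the gap from the HOMO of partner A to the LUMO of partner B at B3LYP-D3(BJ)/def2-SVP, 7.7 eV, and the gap from the HOMO of partner B to the LUMO of partner A at B3LYP-D3(BJ)/def2-SVP, 7.8 eV, are about the same.

Now the geometry, bond by bond. I begin on the carbon side of the ring, where the path carries C8-H8 measuring 1.11 Å at the reactant end of the path to C8-H8 measuring 1.38 Å at the transition state. The forecast of 1.38 Å for C8-H8 came out exactly right, which counts as a hit.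

I cross the ring to O6. The optimised saddle point has H1-O6 measuring 1.37 Å, and the path ends with H1-O6 measuring 0.98 Å at the product end of the path. The blind forecast of 1.25 Å for H1-O6 at the transition state came out 0.12 Å too short.

Three labels are still open. The same structure has H8-C9 measuring 1.27 Å, O1-H1 measuring 1.09 Å and C9-O6 measuring 1.91 Å.

Lengths alone leave me without a common scale, so I fix one now: bond orders are Wiberg bond orders in the IAO basis and charges are IAO charges, at B3LYP-D3(BJ)/def2-SVP. Around H8 the saddle point has a C8-H8 bond order of 0.40 at the transition state and an H8-C9 bond order of 0.53. Around H1 it has an O1-H1 bond order of 0.56 and an H1-O6 bond order of 0.30. The two heavy-atom bonds stand at a C9-O6 bond order of 0.44 and a C8-O1 bond order of 1.29.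

The charges deserve one look. At O6 the calculation goes from -0.18 e on O6 at the reactant end of the path to -0.32 e on O6 at the transition state. At C8 it goes from -0.16 e on C8 at the reactant end of the path to 0.02 e on C8 at the transition state.

Now I put each bond on its own road. C8-H8 has covered 58% of the way to its product bond order, and H8-C9 has covered 57% of the way to its product bond order. O1-H1 has covered 36% of the way to its product bond order, and H1-O6 has covered 35% of the way to its product bond order. C9-O6 has covered 56% of the way to its product bond order. On average the several forming and breaking bonds stand at 48% of their change in bond order. The blind forecast that the transition state would be central holds: the saddle point is central.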